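Two molecules enter this step. In `CC(C)(C)[C:7]#[CH:9]` the triple bond runs between C7, which carries a tert-butyl group, and C9, a terminal carbon that carries one hydrogen. In `C[B:6](Cl)[Cl:8]` the boron atom B6 carries a methyl group and two chlorine atoms, of which Cl8 is the one that moves; the other chlorine bears no label and stays on boron as drawn. The reaction as drawn is `CC(C)(C)[C:7]#[CH:9].C[B:6](Cl)[Cl:8]>>CC(C)(C)/[C:7](=[CH:9]/[Cl:8])[B:6](C)Cl`. As drawn, from left to right, this step is a haloboration of an alkyne, boron and the halogen adding to one side over four centres.

Reading the two sides against each other, C7 ends up with the tert-butyl group and B6 as its substituents, and C9 with its hydrogen and Cl8; B6 holds the methyl group, the unlabelled chlorine and C7. Two bonds form, C7-B6 and C9-Cl8, and one breaks, B6-Cl8, while the link between C7 and C9 is drawn triple on one side and double on the other. What the drawing leaves open is the course of these changes along the path, how high the path climbs, and where its summit lies.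

Throughout, the level is B3LYP-D3(BJ)/def2-SVP in the gas phase, the energies are given in electronic energy and a barrier is counted from the complex of the two partners, unless something else is named. Here by bond order is meant the Wiberg bond order in the IAO basis. The path has a single stage.

The atoms to watch on the climb are C7 and B6, alongside C9 and Cl8. 26% into the stretch of the path in which the bonds change, the electronic energy at B3LYP-D3(BJ)/def2-SVP in the gas phase stands at 18.0 kcal/mol above the complex of the two partners; C7-B6 is 2.06 Å long (bond order 0.31), C9-Cl8 is 2.67 Å long (0.03), B6-Cl8 is 1.85 Å long (0.96).

Do the two new bonds change together, or one after the other? Along the path C7-B6 changes before C9-Cl8. And how do the two bonds at Cl8 stand to each other along the path? Along the path C9-Cl8 and B6-Cl8 change together.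

Where does the transition state lie? 45% of the stretch of the path in which the bonds change lies before the transition state. How high does the path climb to reach it? The step has a barrier of 22.0 kcal/mol above the complex of the two partners, in electronic energy at B3LYP-D3(BJ)/def2-SVP in the gas phase. Beside it stands a barrier of 23.6 kcal/mol above the complex of the two partners, in electronic energy at ωB97M-V/def2-TZVP//B3LYP-D3(BJ)/def2-SVP in the gas phase.

How far have the bonds changed by then? The three forming and breaking bonds have made 41% of their change in bond order at the transition state, on average: by that measure (under 40% early, over 60% late) it is central; where it lies on the way, in per cent of the stretch, is another measure. Which of the two new bonds has come further at that summit? At the transition state, C7-B6 is further along than C9-Cl8. And how do C7-B6 and B6-Cl8 compare there? At the transition state, C7-B6 is further along than B6-Cl8.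

Past the summit, the atoms to look at are C9 and Cl8, which the drawing joins, and B6 and Cl8, which it parts. 49% into the stretch of the path in which the bonds change, the electronic energy at B3LYP-D3(BJ)/def2-SVP in the gas phase stands at 21.6 kcal/mol above the complex of the two partners; C7-B6 is 1.69 Å long (bond order 0.69), C9-Cl8 is 2.36 Å long (0.35), B6-Cl8 is 2.00 Å long (0.73). The point at 49% of that stretch is not the path's end: its energy stands 30.1 kcal/mol above the minimum at the product end of the path. The calculation gives a reaction energy that comes to -8.5 kcal/mol between the minima at the two ends of the path, in electronic energy at B3LYP-D3(BJ)/def2-SVP in the gas phase.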